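How high is the barrier of this hydrogen shift, and how much does that number differ from one level of theory to another?

Let us begin with the drawing, because everything else comes from it: `COc1cccc(/[C:5](=[CH:9]/[CH-:7][N+:1]#[C:2]C)[CH3:6])c1>>COc1cccc([C:5](/[CH:9]=[CH:7]\[N:1]=[CH:2]\C)=[CH2:6])c1`. On the left, C5 carries the benzene ring with its methoxy group and also the methyl carbon C6, and a double bond joins C5 to C9. C9 is bonded to C7, which bears the formal negative charge. C7 is bonded to N1, which bears the formal positive charge, and N1 is triple-bonded to C2. C2 carries a methyl group of its own. H6 starts on C6.

Now look at the right-hand side. The former H6 stands on C2, which means that the H6-C2 bond forms and the H6-C6 bond breaks. C6 has become a methylene end: C6-C5 rises to a double bond. C5-C9 drops to a single bond, C9-C7 rises to a double bond, and N1-C2 drops from a triple to a double bond.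

As drawn, from left to right, this step is a [1,6] shift of hydrogen from a methyl group, cis to the dipole on the far carbon of the vinyl group, to the nitrile carbon of a C-vinyl nitrile ylide, giving a 2-azatriene.

The saddle point and the minima on both sides were optimised at B3LYP-D3(BJ)/def2-SVP, and every other level is a single point on those geometries. That leaves three questions. How high is the barrier at each level? What does the reaction energy come to? And how far does each single-point barrier stand from the barrier at the geometry's own level?

For the energies, the level is B3LYP-D3(BJ)/def2-SVP in the gas phase, the energies are given in electronic energy and a barrier is counted from the reactant at its lowest located minimum, unless something else is named. The starting value for the climb is a 12.6 kcal/mol barrier at B3LYP-D3(BJ)/def2-SVP in the gas phase, in electronic energy, above the reactant at its lowest located minimum. The first single point comes to a 14.7 kcal/mol barrier at M06-2X/6-311+G(d,p)//B3LYP-D3(BJ)/def2-SVP in the gas phase, in electronic energy, above the reactant at its lowest located minimum. The second single point comes to a 13.0 kcal/mol barrier at ωB97X-D/6-311+G(d,p)//B3LYP-D3(BJ)/def2-SVP in the gas phase, in electronic energy, above the reactant at its lowest located minimum.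

Now take the two ends of the path, product against reactant. The geometry's own level gives a -20.1 kcal/mol reaction energy at B3LYP-D3(BJ)/def2-SVP in the gas phase, in electronic energy, between the reactant and the product, each at its lowest located minimum. The first single point gives a -25.5 kcal/mol reaction energy at M06-2X/6-311+G(d,p)//B3LYP-D3(BJ)/def2-SVP in the gas phase, in electronic energy, between the reactant and the product, each at its lowest located minimum. The second single point gives a -26.1 kcal/mol reaction energy at ωB97X-D/6-311+G(d,p)//B3LYP-D3(BJ)/def2-SVP in the gas phase, in electronic energy, between the reactant and the product, each at its lowest located minimum.

That brings us to your second question, and we take the levels in the same order as the barriers. With B3LYP-D3(BJ)/def2-SVP as the reference, M06-2X/6-311+G(d,p)//B3LYP-D3(BJ)/def2-SVP gives a barrier, counted from the reactant at its lowest located minimum, that is 2.1 kcal/mol higher, in electronic energy in the gas phase. For the remaining single point, with B3LYP-D3(BJ)/def2-SVP as the reference, ωB97X-D/6-311+G(d,p)//B3LYP-D3(BJ)/def2-SVP moves the barrier, counted from the reactant at its lowest located minimum, by no more than 0.4 kcal/mol, in electronic energy in the gas phase: the two values count as about the same.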